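Which bonds change in the step `C[N-:4][N+:8]#[C:1]C(F)(F)F.C[C:2](C)=[CH2:5]>>C[N:4]1[N:8]=[C:1](C(F)(F)F)[C:2](C)(C)[CH2:5]1`, and what becomes of its barrier from one kind of calculation to another?

As drawn, from left to right, this step is a 1,3-dipolar cycloaddition of a nitrile imine to an alkene.

Two bonds have to be made, C1-C2 and N4-C5, and the drawing shows none broken outright. C1-N8, drawn as a triple bond, drops to a double bond, and C2-C5, the double bond of the alkene, drops to a single bond. The nitrile imine brings a chain of three atoms to the step: C1, N8 and N4, with N4 and N8 joined by a single bond. N4 carries the formal negative charge and one methyl group. N8 carries the formal positive charge and has no substituent beyond its two neighbours in the chain. C1 bears a trifluoromethyl group and no hydrogen. The alkene brings two carbons with different substituents: C2 bears two methyl groups, and C5 is a methylene end with two hydrogens. As drawn, the pairing joins the carbon with the trifluoromethyl group to the carbon with the two methyl groups, and the nitrogen with the methyl group to the methylene end. The two new bonds close a five-membered ring of N4, N8, C1, C2 and C5, and the product has no formal charge. In that ring, C2 is a saturated carbon holding both methyl groups, C1 keeps the trifluoromethyl group, and N4 is a neutral nitrogen with its methyl group.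

On geometries from B3LYP-D3(BJ)/def2-SVP throughout: electronic energies in the gas phase, with barriers from the separated molecules.

-1.8 kcal/mol: by so much this step's barrier moves from M06-2X/def2-TZVP, 11.1 kcal/mol, to ωB97M-V/def2-TZVP, 9.3 kcal/mol.

That move has a median of -1.2 kcal/mol in its class (173 steps computed alike) and runs from -1.7 kcal/mol to -0.7 kcal/mol in eight of ten: this step lies under the lower end of that span.

The barrier at M06-2X/def2-TZVP with the class's median added came within 0.5 kcal/mol of the barrier at ωB97M-V/def2-TZVP in eight of ten or more of these steps: allow for as much on a next step of the class.

For this step the sum did not come within the allowance: 9.9 kcal/mol, 0.6 kcal/mol from its barrier at ωB97M-V/def2-TZVP.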